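Each reacting atom in this case can be described from the drawing alone. In the nitrone `C/[CH:8]=[N+:5](/C)[O-:6]`, C8 bears a methyl group and one hydrogen and is double-bonded to N5; N5 bears a second methyl group and the formal positive charge; O6 is bonded to N5 alone and carries the formal negative charge. In the alkene `CCC(=O)/[CH:2]=[CH:1]/C`, the double bond joins C1 and C2. C1 bears a methyl group and one hydrogen. C2 bears one hydrogen and the propanoyl group, whose carbonyl carbon is attached directly to C2; the ethyl part of that group lies beyond the carbonyl carbon.

The step is drawn as `C/[CH:8]=[N+:5](/C)[O-:6].CCC(=O)/[CH:2]=[CH:1]/C>>CCC(=O)[C@H:2]1[C@H:8](C)[N:5](C)[O:6][C@@H:1]1C`. The step drawn here, read from left to right, is a 1,3-dipolar cycloaddition of a nitrone to an alkene.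

Two bonds form, C8-C2 and O6-C1. The methyl-bearing C8 joins the propanoyl-bearing C2, and O6 joins the methyl-bearing C1. The drawn product `CCC(=O)[C@@H:2]1[C@@H:1](C)[O:6][N:5](C)[C@H:8]1C` contains a ring of five atoms. That ring runs from C1 through C2, C8 and N5 to O6, which closes back on C1. C8-N5 drops to a single bond, and C2-C1 drops to a single bond. The propanoyl group stays on C2, and the three methyl groups stay on C8, N5 and C1. The calculated path passes an endo transition state, in which the propanoyl carbonyl group is s-cis to the reacting C2-C1 double bond.

Energies now enter the discussion. What follows is electronic energy at B3LYP-D3(BJ)/def2-SVP in the gas phase, with each barrier counted from the complex of the two partners, wherever nothing else is named. The bond orders are of Wiberg's kind, in the IAO basis. Two pairs of atoms carry the account: C8 with C2, and O6 with C1. For these pairs, 1% of the way along the stretch of the path in which the bonds change, the electronic energy at B3LYP-D3(BJ)/def2-SVP in the gas phase lies 3.1 kcal/mol above the complex of the two partners; C8-C2 measures 2.88 Å (bond order 0.03), O6-C1 measures 2.44 Å (0.09).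

What do C8-C2 and O6-C1 measure at the midpoint of the stretch? 50% of the way along that stretch, the energy lies at 13.3 kcal/mol; C8-C2 measures 2.31 Å (bond order 0.29), O6-C1 measures 1.95 Å (0.42). The point at 50% of that stretch is not the path's end: its energy stands 29.1 kcal/mol above the minimum at the product end of the path. The step has a -15.8 kcal/mol reaction energy in electronic energy between the minima at the two ends of the path at B3LYP-D3(BJ)/def2-SVP in the gas phase.

Where does the transition state lie? The transition state comes at 54% of the stretch of the path in which the bonds change. How high does it stand? The calculation finds a 13.5 kcal/mol barrier in electronic energy above the complex of the two partners at B3LYP-D3(BJ)/def2-SVP in the gas phase, and beside it a 15.9 kcal/mol barrier in electronic energy above the complex of the two partners at ωB97M-V/def2-TZVP//B3LYP-D3(BJ)/def2-SVP in the gas phase.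

How far have the two forming bonds come at that point, judged by their bond orders? The two forming bonds have made 42% of their change in bond order at the transition state, on average: by that measure (under 40% early, over 60% late) it is central; where it lies on the way, in per cent of the stretch, is another measure. Along the path the bonds change in one stage.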